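Let us begin with what the forecaster could see: the two sides of the reaction, the bonds that change, the level and the medium. It could see no number of the calculation. We write the reaction on the board: `[H]/N=C/[C:5](=[CH2:1])[CH2:8][C:2](C)(O)[NH2:3]>>[H]/[N:3]=[C:2](/C)O.[H]/N=C/[C:5]([CH3:1])=[CH2:8]`.

Read the left side slowly. C2 carries a methyl group, a hydroxyl group, the amino nitrogen N3 and the methylene carbon C8. C8 is joined to C5. C5 holds the methylene end C1 by a double bond and also bears the imine group. H3 is bonded to N3. Now we mark the changes as drawn. N3-H3 breaks, C1-H3 forms and C2-C8 breaks. C2-N3 rises to a double bond, C8-C5 rises to a double bond, and C5-C1 drops to a single bond. The atoms H3, N3, C2, C8, C5 and C1 make up a ring of six atoms at the transition state. One molecule on the left becomes two on the right.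

The forecaster reasoned that this would be a retro-ene fragmentation through that ring. It reasoned that the lone pair on the hydroxyl oxygen would ease the loss of C2-C8 by supporting the new carbon-nitrogen double bond. It reasoned that the alkene at C5 would stay conjugated with the imine through the shift. The forecaster thought that N3-H3 would be a strong bond to give up. It concluded that the barrier would stem from this balance, and it guessed a value. The forecaster assumed that fragmentations of this kind would be fairly synchronous. It pictured C2-C8 stretched past its normal length with H3 partly transferred. It guessed a length for C2-C8 and a length for N3-H3. It expected H3 to stand between N3 and C1. It expected a central transition state.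

Now we turn to the calculation, and the energies come first. For what comes next, barriers are counted from the minimum at the reactant end of the path; unless something else is named they are given in electronic energy, in the gas phase, at M06-2X/def2-TZVP//B3LYP-D3(BJ)/def2-SVP. How high is the climb? Keeping the structures of the saddle point and of the minima on both sides as B3LYP-D3(BJ)/def2-SVP gave them, the barrier in electronic energy above the minimum at the reactant end of the path in the gas phase is 38.8 kcal/mol at B3LYP-D3(BJ)/def2-SVP, 48.1 kcal/mol at ωB97M-V/def2-TZVP and 46.4 kcal/mol at M06-2X/def2-TZVP. The blind forecast of 38.0 kcal/mol for the barrier in electronic energy above the minimum at the reactant end of the path at M06-2X/def2-TZVP//B3LYP-D3(BJ)/def2-SVP in the gas phase was 8.4 kcal/mol too low. Across the whole step we have a reaction energy in electronic energy between the minima at the two ends of the path at M06-2X/def2-TZVP//B3LYP-D3(BJ)/def2-SVP in the gas phase that comes to 0.7 kcal/mol.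

What does the top of the climb look like? The transition state carries a single imaginary frequency of 1050i cm-1. We ask which bonds carry that motion. Of the stretching of the three forming and breaking bonds in the imaginary mode, C1-H3 makes up 55%; of the stretching of the three forming and breaking bonds in the imaginary mode, N3-H3 makes up 42%. And for the carbon-carbon bond, of the stretching of the three forming and breaking bonds in the imaginary mode, C2-C8 makes up 2%.

Now the lengths, beginning with the bond that gives up the hydrogen. The structures have an N3-H3 distance of 1.02 Å at the reactant end of the path and an N3-H3 distance of 1.20 Å at the transition state. The forecast of 1.30 Å for N3-H3 was 0.10 Å too long, which counts as a hit. The breaking carbon-carbon bond shows a C2-C8 distance of 1.56 Å at the reactant end of the path and a C2-C8 distance of 2.39 Å at the transition state. The forecast of 2.10 Å for C2-C8 was 0.29 Å too short. The new bond to the methylene end shows a C1-H3 distance of 1.52 Å and a C1-H3 distance of 1.10 Å at the product end of the path.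

For a second view of the same structure, by bond order is meant the Wiberg bond order in the IAO basis, by charge the IAO charge, at B3LYP-D3(BJ)/def2-SVP. The three bonds that form or break stand at a bond order of 0.32 for C1-H3 at the transition state, a bond order of 0.57 for N3-H3 and a bond order of 0.28 for C2-C8. The three bonds that change order have a bond order of 1.41 for C2-N3, a bond order of 1.48 for C8-C5 and a bond order of 1.34 for C5-C1. We write the charges beside them, each atom in pairs. The methylene end has a charge of -0.27 e on C1 at the reactant end of the path and a charge of -0.41 e on C1 at the transition state. The carbon that loses C2 has a charge of -0.28 e on C8 at the reactant end of the path and a charge of -0.36 e on C8 at the transition state.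

How far has each of the three bonds come? C1-H3 stands at 34% of its change in bond order, N3-H3 stands at 39% of its change in bond order, and C2-C8 stands at 70% of its change in bond order. C2-C8 is further along than C1-H3 at the transition state, and at the transition state, N3-H3 is less advanced than C2-C8. By this measure the fragmentation is less synchronous than the forecaster assumed. The three forming and breaking bonds have made 48% of their change in bond order on average at the transition state. Along the path the bonds change in one stage. The blind forecast that the transition state would be central holds: this is a central transition state.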